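The bonds to be made and broken are read from the labelled atoms of `Clc1ccccc1/[N:6]=[CH:3]/[CH:8]=[N+:7]=[N-:5]>>Clc1ccccc1-[n:6]1[n:5][n:7][cH:8][cH:3]1`. As drawn, from left to right, this step is a ring closure of an alpha-diazoimine to a 1,2,3-triazole. The left side is a single open-chain molecule: an imine with N6 as its nitrogen and C3 as its carbon, joined at C3 to C8, the carbon of a diazo group. That diazo group runs from C8 through N7 to the terminal N5, with a formal positive charge on N7 and a formal negative charge on N5. The right side is also a single molecule, a five-membered ring of three nitrogens and two carbons that bears a chlorophenyl group on one ring nitrogen. The new bond is N6-N5, which links the imine nitrogen to the terminal nitrogen of the diazo group and closes the ring. No link between two atoms is gone in the drawing; what is lost elsewhere is a double bond's second bond. N6-C3, double on the left, drops to a single bond. C3-C8, single on the left, rises to a double bond. The double bond from the diazo carbon to its neighbouring nitrogen is drawn single in the ring, and neither formal charge remains on the right. At the reacting atoms, N6 carries the aryl ring, whose chlorine stands ortho to N6; C3 and C8 carry one hydrogen each, and N5 carries no substituent. Throughout this class one molecule becomes another; the geometries, the harmonic frequencies and the energies all come from one level, B3LYP-D3(BJ)/def2-SVP in the gas phase; a reaction energy here is the product side's energy less the reactant side's, taken between the reactant and the product, each at its lowest located minimum. This step's reaction energy: -17.2 kcal/mol in electronic energy, -14.9 kcal/mol with zero-point energy; the correction is +2.3 kcal/mol. With the count of molecules unchanged no vibration is won from free motion or lost to it; each vibration holds zero-point energy even at absolute zero, and the correction comes from how stiff the vibrations are on either side. Across all classes, over 14,077 computed steps in which one molecule becomes another (none larger than 26 non-hydrogen atoms), the corrections have their median at 0.0 kcal/mol; -0.9 kcal/mol to +1.8 kcal/mol holds four in five; a step of an unknown class can go by its electronic reaction energy alone, give or take 1.8 kcal/mol. The 92 steps counted for this class have their median correction at +2.1 kcal/mol, and four in five of the corrections lie between +1.8 kcal/mol and +2.5 kcal/mol; this step's own correction lies inside that range. With the class known, add 2.1 kcal/mol to a further step's electronic reaction energy to get the one with zero-point energy, with a margin of 0.4 kcal/mol (how far that range reaches from its median); the margins told here describe the correction's spread, not the reaction energy's accuracy. Here the rule by the count of molecules leaves -17.2 kcal/mol as it stands, and the calculation gives -14.9 kcal/mol: a gap of 2.3 kcal/mol, outside that rule's margin of 1.8 kcal/mol. With the class known, -17.2 kcal/mol plus 2.1 kcal/mol comes to -15.1 kcal/mol, which leaves 0.2 kcal/mol to the computed -14.9 kcal/mol, inside the class's margin of 0.4 kcal/mol; on this step the class's rule is the closer of the two.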